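`O=C[CH:4]=[CH2:5].C=[CH:3][CH3:9]`

The bonds to make are H3-C4 and H9-C5, the bonds to break are C3-H3 and C9-H9, and the reaction that asks for them is `O=C[CH:4]=[CH2:5].C=[CH:3][CH3:9]>>C=[C:3]=[CH2:9].O=C[CH2:4][CH3:5]`. A class means here the same pattern of bonds that form, break or change their order, between the same elements; its members are steps of two public data sets, computed anew. The two molecules on the left are acrolein and propene; the two on the right are allene and propanal. All four are neutral. In acrolein the double bond that reacts is C4-C5. C4 carries one hydrogen and the aldehyde group, and C5 is a methylene end with two hydrogens. The carbon-oxygen double bond of the aldehyde group is drawn unchanged on both sides, and none of its atoms is labelled as reacting. In propene the reacting carbons are neighbours. C3 is the middle carbon: it carries H3, the single bond to C9, and a double bond to an unlabelled methylene end, which is also drawn unchanged on both sides. C9 is the methyl carbon, with H9 and two other hydrogens on it. Propene gives up two hydrogens from these neighbouring carbons, and acrolein takes them on the two carbons of its double bond: H3 passes from C3 to C4, and H9 passes from C9 to C5. At the saddle point the reacting atoms form a ring of six atoms, running C3, H3, C4, C5, H9, C9 and back to C3. C4-C5 drops to a single bond, and C9-C3 rises to a double bond. That leaves C3 with two double bonds and no hydrogen, at the centre of allene, while C5 is now a methyl end and C4 a methylene carbon beside the aldehyde group. Geometries from B3LYP-D3(BJ)/def2-SVP; on them electronic energies in the gas phase, barriers from the separated molecules. This step's barrier is 56.8 kcal/mol at M06-2X/def2-TZVP and 58.0 kcal/mol at ωB97M-V/def2-TZVP: it moves by +1.2 kcal/mol. The 71 steps of its class computed alike show +0.4 kcal/mol in the median for that change, eight of ten between -0.2 kcal/mol and +1.1 kcal/mol: this step lies over the upper end of that span. Between M06-2X/def2-TZVP and ωB97M-V/def2-TZVP the class's median move is small, +0.4 kcal/mol: on a next step of this class computed alike it is the allowance that counts: 0.7 kcal/mol around the barrier at M06-2X/def2-TZVP with the median added, as in eight of ten or more of these steps. For this step the sum is 57.2 kcal/mol and the barrier at ωB97M-V/def2-TZVP 58.0 kcal/mol: 0.8 kcal/mol apart, outside the allowance; without the median added the miss is 1.2 kcal/mol; this step is itself among the 71 steps counted.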